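What do the structures show, before any energy is asked for? `N1([C@H](COc2c[n:2]cc(c2)C(F)(F)F)CCC1)C.[Br:3][CH2:8]C=C>>C(=C)[CH2:8][n+:2]1cc(C(F)(F)F)cc(OC[C@H]2N(C)CCC2)c1.[Br-:3]`

N2 is a ring nitrogen of the substrate. Both ring carbons bonded to it carry hydrogen, and the next ring carbons on either side bear the ether oxygen and the trifluoromethyl group. C8 in the allyl bromide is a methylene carbon bearing Br3 and a vinyl group. Two bonds change: N2-C8 forms and C8-Br3 breaks. In the product the ring nitrogen bears a formal positive charge, and bromide stands alone.

The change drawn is a displacement of halide from an alkyl halide by a pyridine-type ring nitrogen.

What is the barrier? A sceptic needs to know what kind of energy is meant, and what it is counted from. One convention comes before any number: gas-phase electronic energy is meant, measured from the separate molecules, if nothing else is said. The neural network potential OrbMol v2 gave geometries and energies.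

On that convention this step carries a 25.5 kcal/mol barrier, in electronic energy, above the separated molecules. The barrier comes from a single starting conformer.

What happens to that number once vibrations and the standard state enter? Here the low modes need a definition. The treatment after Grimme places the entropy of each vibration between that of a harmonic oscillator and that of a free rotor, nearer the rotor the softer the vibration, and leaves zero-point energy and enthalpy harmonic. With these terms the saddle point carries a 39.7 kcal/mol barrier, in free energy (1 atm, 298 K, low modes treated after Grimme), above the separated molecules. The barrier counted from the separate molecules goes up by 14.2 kcal/mol once free energy replaces electronic energy.

Then the zero must be examined. The two partners can also form a bound pair, so what does the barrier become when counted from that pair? The computation yields a 30.9 kcal/mol barrier, in electronic energy, above the complex of both partners. The electronic barrier is 5.4 kcal/mol higher from the two partners' complex than from the separated molecules.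

And what of the free energy on this count? The saddle point stands at a 31.9 kcal/mol barrier, in free energy, above the partners' complex. The potential was fitted to ωB97M-V/def2-TZVPD.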